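`C[S@:5](=O)[O:8][CH2:7][C:6]#[C:9]c1ccccc1>>C[S:5](=O)(=[O:8])[C:9](c1ccccc1)=[C:6]=[CH2:7]`

`COC[C:9]#[C:6][CH2:7][O:8][S@:5](C)=O>>COC[C:9](=[C:6]=[CH2:7])[S:5](C)(=O)=[O:8]`

As drawn, from left to right, either reaction is a [2,3] rearrangement of a propargyl sulfinate to an allenyl sulfone.

The single change between the two structures is the group on C9: a phenyl ring in the phenyl member, and in the methoxymethyl member a methoxymethyl group, attached through its methylene carbon. C9 is itself a reacting atom, one that gains a bond, so the varied group stands directly on the reacting framework. The rest of the two reactants is drawn alike. In each, the sulfur atom S5 carries a methyl group and a doubly bonded oxygen atom, and it is singly bonded to O8. O8 is joined to the methylene carbon C7, C7 to the alkyne carbon C6, and C6 by a triple bond to C9. In both reactions a new bond forms between C9 and S5, and the C7-O8 bond breaks. O8-S5 rises to a double bond, C6-C7 rises to a double bond, and C9-C6 passes from a triple bond to a double bond. The reacting atoms S5, O8, C7, C6 and C9 form a ring of five atoms in the transition state. Each product is an allene with a terminal methylene at C7, and its far end, C9, bears the sulfur of a methyl sulfone.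

The numbers compared are electronic energies in the gas phase; either member's barrier starts from the reactant at its lowest located minimum; the energies at both levels rest on the geometries optimised at B3LYP-D3(BJ)/def2-SVP; no lower barrier is named where the two lie within 1.0 kcal/mol. The phenyl member's barrier stands at 34.0 kcal/mol and the methoxymethyl member's at 31.2 kcal/mol at B3LYP-D3(BJ)/def2-SVP; the methoxymethyl member's is the lower by 2.8 kcal/mol. For the phenyl member the barrier at B3LYP-D3(BJ)/def2-TZVP is 28.3 kcal/mol, for the methoxymethyl member it is 24.9 kcal/mol: the two lie 3.4 kcal/mol apart, and the methoxymethyl member has the lower barrier. The phenyl member's barrier moves by -5.7 kcal/mol from B3LYP-D3(BJ)/def2-SVP to B3LYP-D3(BJ)/def2-TZVP, the methoxymethyl member's by -6.3 kcal/mol; the gap between the two, counted as the methoxymethyl member's barrier less the phenyl member's, changes from -2.8 kcal/mol to -3.4 kcal/mol, by 0.6 kcal/mol. Across 39 counted pairs of 33 reactions in this class, by size, the median move is 6.1 kcal/mol for a barrier and 0.4 kcal/mol for a gap, and eight gaps of ten move by 1.0 kcal/mol or less; 13 of the pairs have a gap that is called at B3LYP-D3(BJ)/def2-SVP: at B3LYP-D3(BJ)/def2-TZVP the order is kept in 7 of these, turned round in none and too close to call in 6; the count takes in this pair too. For a further pair of this class, take the gap at B3LYP-D3(BJ)/def2-SVP as the estimate of the gap at B3LYP-D3(BJ)/def2-TZVP, usually to within 1.0 kcal/mol; a single barrier is another matter: its median move, 6.1 kcal/mol, is at least twice the gap's, 0.4 kcal/mol; how true either level is lies outside these numbers. Worked on this pair: a move of 0.6 kcal/mol, within the allowance of 1.0 kcal/mol; the pair's order holds: the methoxymethyl member has the lower barrier at B3LYP-D3(BJ)/def2-SVP and at B3LYP-D3(BJ)/def2-TZVP.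

How often such an estimate holds was counted on some computed cases of the class; for further cases it may hold less often.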